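Same in both reactions: a benzene ring with a sulfur on it, that sulfur carrying one hydrogen and a formal plus charge, and joined to the sulfur a silicon with two hydrogens of its own and a formal minus charge. Both reactions move one hydrogen from sulfur to silicon, and both formal charges are gone at the end. For the tert-butyl member, as drawn: `CC(C)(C)c1cccc([S@H+:9][SiH2-:8])c1>>CC(C)(C)c1cccc([S:9][SiH3:8])c1`. For the trifluoromethyl member: `FC(F)(F)c1cccc([S@H+:9][SiH2-:8])c1>>FC(F)(F)c1cccc([S:9][SiH3:8])c1`. In the labels, S9-H9 breaks and Si8-H9 forms, in the same step. The ring itself gains and loses no bond.

What is changed is one group: tert-butyl in one reaction, trifluoromethyl in the other. It stands on the ring, with one ring carbon between its own ring carbon and the ring carbon holding S9. It is on no atom that gains or loses a bond, and next to none. Open questions: does a change out there reach the barrier at all? Does it reach the transition state, and which of the two bonds, if any? Where does the step end in each member?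

Barrier to begin with. Energies are given in electronic energy at ωB97M-V/def2-TZVP//B3LYP-D3(BJ)/def2-SVP in the gas phase and a barrier is counted from the reactant at its lowest located minimum, unless something else is named. For the hydrogen shift, from the tert-butyl member to the trifluoromethyl member the barrier in electronic energy above the reactant at its lowest located minimum at ωB97M-V/def2-TZVP//B3LYP-D3(BJ)/def2-SVP in the gas phase goes down by 1.1 kcal/mol, from 17.7 kcal/mol to 16.6 kcal/mol.

Now each member's transition state. By bond order is meant the Wiberg bond order in the IAO basis, by charge the IAO charge, at B3LYP-D3(BJ)/def2-SVP. The ring carries S9 directly, and Si8 lies one atom beyond it. Start with S9-H9 at the sulfur, then take Si8-H9. How far has each come, in each member? Looking at the two bonds, Si8-H9 and S9-H9 are about equally far along at the transition state of the tert-butyl member. Turning to the other group, Si8-H9 and S9-H9 are about equally far along at the transition state of the trifluoromethyl member. Where on the path does the saddle point stand? The transition state is central in both members. And the shares of bond change, with the charges on the three reacting atoms? The two members are about the same in the share of its change in bond order that Si8-H9 has made, the share of its change in bond order that S9-H9 has made, the charge on Si8, the charge on S9 and the charge on H9, all at the transition state.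

Now the end of the path, the products `CC(C)(C)c1cccc(S[SiH3])c1` and `FC(F)(F)c1cccc(S[SiH3])c1`. Both have three hydrogens on silicon and none on sulfur. For the energy of the whole step, the reaction energy in electronic energy between the reactant and the product, each at its lowest located minimum at ωB97M-V/def2-TZVP//B3LYP-D3(BJ)/def2-SVP in the gas phase for the tert-butyl member, -47.3 kcal/mol, is higher than that for the trifluoromethyl member, -48.9 kcal/mol. Back to the barrier, at the level used for the geometries: the barrier in electronic energy above the reactant at its lowest located minimum at B3LYP-D3(BJ)/def2-SVP in the gas phase for the tert-butyl member, 12.9 kcal/mol, is higher than that for the trifluoromethyl member, 11.6 kcal/mol.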